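The carbons of the reacting ring carry their atom labels in the drawing: `Clc1cccc([C@@H:1]2[CH:10]=[CH:7][CH2:11][CH:9]=[CH:8]2)c1>>Clc1cccc(-[c:1]2[cH:10][cH:7][cH:11][cH:9][cH:8]2)c1.[H][H]`. The step drawn here, read from left to right, is a loss of dihydrogen from a cyclohexa-1,4-diene to an arene. H1-H11 is the new bond, and C1-H1 and C11-H11 are the two bonds that are gone. The reactant, `Clc1cccc([CH:1]2[CH:10]=[CH:7][CH2:11][CH:9]=[CH:8]2)c1`, is a six-membered carbon ring with two carbon-carbon double bonds and a chlorophenyl group on one ring carbon, the chlorine standing meta to the link between the rings. That ring carbon is C1: it bears the chlorophenyl group and H1, and its ring neighbours are C10 and C8. C11 stands opposite C1 across the ring, with C7 and C9 as its neighbours; it is a methylene carbon, bearing H11 and one further hydrogen. C10-C7 and C9-C8 are the double bonds as drawn. The product side holds two separate molecules. One is a chlorobiphenyl, `Clc1cccc(-[c:1]2[cH:10][cH:7][cH:11][cH:9][cH:8]2)c1`, in which C1 bears the chlorophenyl group and no hydrogen, and C11 bears one hydrogen. The other is dihydrogen, `[H][H]`, made of H1 and H11. C1-C10, C1-C8, C7-C11 and C11-C9, drawn single in the reactant, gain double-bond character in the new benzene ring. The energies are electronic, in the gas phase; both levels are run on one set of geometries, from B3LYP-D3(BJ)/def2-SVP; a reaction energy is the difference between the separate, relaxed molecules of the two sides. The reaction energy of this step is -7.0 kcal/mol at B3LYP/def2-SVP, -5.1 kcal/mol at B3LYP-D3(BJ)/def2-SVP: the reaction energy shifts by +1.9 kcal/mol. Among the 117 steps counted for this class, the shift has a median of +1.3 kcal/mol, eight of ten from +1.2 kcal/mol to +1.9 kcal/mol; this step, one of those counted, lies at the upper end of that span. Given a further step of the class, its reaction energy at B3LYP/def2-SVP plus 1.3 kcal/mol stands for the one at B3LYP-D3(BJ)/def2-SVP, usually to within 0.6 kcal/mol, that span's farthest reach from its median; what the margin covers is the shift's spread among the counted steps, not the error of either level. Worked on this step, -7.0 kcal/mol plus 1.3 kcal/mol makes -5.7 kcal/mol; the calculation at B3LYP-D3(BJ)/def2-SVP has -5.1 kcal/mol; 0.6 kcal/mol apart, inside the margin.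

How often such an estimate holds was counted on some computed cases of the class; for further cases it may hold less often.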